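Whoever looks only at drawn structures can see atoms, their connections and the groups they carry, and no energy or distance of the saddle point. The forecaster had this reaction in front of it: `COc1ccc([N:6]=[N+:9]=[N-:2])cc1.N#C[C:3](C#N)=[CH2:1]>>COc1ccc([N:6]2[N:9]=[N:2][CH2:1][C:3]2(C#N)C#N)cc1`. The step drawn here, read from left to right, is a 1,3-dipolar cycloaddition of an azide to an alkene. Partner A is `COc1ccc([N:6]=[N+:9]=[N-:2])cc1`, which bears N2, N6 and N9, and partner B is `[CH2:1]=[C:3](C#N)C#N`, which bears C1 and C3.

The drawing settles the connectivity. Two new bonds form, N6-C3 and N2-C1, so a five-membered ring closes. C3 carries the two cyano groups, C1 is the methylene end, and the aryl ring with its para-methoxy group stays on N6. What cannot be read off is the shape of the saddle point and its height.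

The forecaster reasoned that the two cyano groups on C3 would leave C1 as the site that wants a nucleophile. It reasoned that the para-methoxy group would push electron density into the nitrogen chain and, mistakenly, that this would make N2 the most nucleophilic atom of the dipole; the nucleophilic end of an azide is the substituted nitrogen, here N6. On the forecaster's premise, donation from N2 into the empty orbital of the alkene should then dominate. The forecaster pictured a saddle point with N2-C1 on its way and N6-C3 still long. It guessed a figure for each of the two distances. The forecaster argued that the strong match of the partners would lower the barrier. It guessed a figure for that barrier as well. The forecaster concluded that the saddle point would be early.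

What has to be known first, then, is the geometry. The optimised structure has an N6-C3 distance of 2.37 Å at the transition state. The forecast of 2.60 Å for N6-C3 turned out 0.23 Å too long. The second forming bond comes out with an N2-C1 distance of 1.88 Å. The forecast of 2.05 Å for N2-C1 turned out 0.17 Å too long. How do these distances stand against the finished ring? The calculation has an N6-C3 distance of 1.48 Å at the product end of the path and an N2-C1 distance of 1.47 Å.

A distance is one thing and bonding another, and for bonding a bond order is wanted. By bond order is meant the Wiberg bond order in the IAO basis, by charge the IAO charge, at B3LYP-D3(BJ)/def2-SVP. The saddle point carries a bond order of 0.20 for N6-C3 at the transition state and a bond order of 0.52 for N2-C1. What of the bonds that the partners bring with them? Here the computed structure has a bond order of 1.45 for N6-N9, a bond order of 1.34 for C3-C1 and a bond order of 2.02 for N9-N2. One still has to ask how far the new bonds have come. N6-C3 has covered 22% of the way to its product bond order, and N2-C1 has covered 52% of the way to its product bond order. The two forming bonds have made 37% of their change in bond order on average. The blind forecast that the transition state would be early holds: the saddle point is early.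

What of the frontier orbitals of the two molecules? The gap from the HOMO of partner B to the LUMO of partner A at B3LYP-D3(BJ)/def2-SVP, 7.7 eV, is larger than the gap from the HOMO of partner A to the LUMO of partner B at B3LYP-D3(BJ)/def2-SVP, 2.8 eV.

That leaves the energies, and a sceptic wants the convention named before any of them. Unless something else is named, barriers are counted from the complex of the two partners and given in electronic energy, in the gas phase, at ωB97X-D/def2-TZVP//B3LYP-D3(BJ)/def2-SVP. The two ends of the path come first, with a -10.4 kcal/mol reaction energy at ωB97X-D/def2-TZVP//B3LYP-D3(BJ)/def2-SVP in the gas phase, in electronic energy, between the minima at the two ends of the path. And what does it cost to bend each molecule into shape for the saddle point? The electronic distortion energy of partner A at B3LYP-D3(BJ)/def2-SVP in the gas phase, 20.9 kcal/mol, is larger than that of partner B, 9.2 kcal/mol. Against that cost stands an electronic interaction energy of -21.6 kcal/mol between the two distorted partners at the transition state at B3LYP-D3(BJ)/def2-SVP in the gas phase. The 20.9 kcal/mol of electronic energy to distort partner A, the 9.2 kcal/mol of electronic energy to distort partner B and the electronic interaction energy of -21.6 kcal/mol between them add up to the barrier of 8.5 kcal/mol in electronic energy above the separated molecules at B3LYP-D3(BJ)/def2-SVP in the gas phase.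

One height is still missing. For the whole climb, the calculation has a 24.3 kcal/mol barrier at ωB97X-D/def2-TZVP//B3LYP-D3(BJ)/def2-SVP in the gas phase, in electronic energy, above the complex of the two partners. The blind forecast of 11.0 kcal/mol for the barrier in electronic energy above the complex of the two partners at ωB97X-D/def2-TZVP//B3LYP-D3(BJ)/def2-SVP in the gas phase turned out 13.3 kcal/mol too low.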